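`C[C@@H:1]1[N:8]=[N:4][CH2:5][CH:2]=[C:9]1C1CC1`

The bonds at stake are C1-N8, C5-N4, C1-C9, C2-C5, N4-N8 and C9-C2, all labelled in `C[C@@H:1]1[N:8]=[N:4][CH2:5][CH:2]=[C:9]1C1CC1>>C/[CH:1]=[C:9](\C1CC1)[CH:2]=[CH2:5].[N:8]#[N:4]`. The step drawn here, read from left to right, is a retro-Diels-Alder loss of dinitrogen from a 3,6-dihydropyridazine to a diene.

What is the reactant? `C[C@@H:1]1[N:8]=[N:4][CH2:5][CH:2]=[C:9]1C1CC1` is a six-membered ring of C1, N8, N4, C5, C2 and C9. N8 and N4 are joined by a double bond, and so are C2 and C9. C1 is a stereocentre and bears a methyl group and a hydrogen. C5 is a methylene carbon with two hydrogens, C2 bears one hydrogen, and C9 bears the cyclopropyl group and no hydrogen.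

Which bonds break? C1-N8 breaks and C5-N4 breaks. These are the two links between the nitrogen pair and the carbons, and with both gone the six-membered ring is open. No bond forms between atoms that were unbonded in the reactant.

Which bonds change their order? The four carbons C1, C9, C2 and C5 stay linked as one chain. C1-C9 rises to a double bond, C2-C5 rises to a double bond, and C9-C2 drops to a single bond. N4-N8 rises to a triple bond.

What leaves, and what remains? N8 and N4 depart as dinitrogen, `N#N`, and neither keeps a bond to carbon. The carbon chain remains as the diene `[CH2:5]=[CH:2]/[C:9](=[CH:1]/C)C1CC1`. The stereocentre at C1 is lost: C1 now carries its methyl group and hydrogen on a double bond with a defined drawn geometry. C5 is the terminal methylene carbon. C9 stands between C1 and C2, so the cyclopropyl group sits on an inner carbon of the diene, and no bond of its own ring changes.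

Gas phase, electronic energies, barriers from the reactant at its lowest located minimum; the geometries come from B3LYP-D3(BJ)/def2-SVP.

This step's barrier is 11.9 kcal/mol at M06-2X/def2-TZVP and 12.9 kcal/mol at ωB97M-V/def2-TZVP: it moves by +1.0 kcal/mol. The class's own record, 326 steps computed alike: a median move of +1.1 kcal/mol, eight of ten from +0.9 kcal/mol to +1.5 kcal/mol: this step lies inside that span. Add the class's median to a barrier at M06-2X/def2-TZVP: in eight of ten or more of these steps the sum lay within 0.4 kcal/mol of the barrier at ωB97M-V/def2-TZVP; on a next step of the class allow for as much. For this step too the sum came within the allowance: 13.0 kcal/mol, 0.1 kcal/mol from its barrier at ωB97M-V/def2-TZVP.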